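Take the structures as drawn: `CC(C)(C)[N+:6](=[CH2:2])[O-:9].CO[CH:8]=[CH2:3]>>CO[C@@H:8]1[CH2:2][N:6](C(C)(C)C)[O:9][CH2:3]1`. N6 carries a tert-butyl group, and O9 bears the formal negative charge. C2 is a bare methylene end. On the alkene a methoxy group stands on C8, while C3 is a bare methylene end. The step drawn here, read from left to right, is a 1,3-dipolar cycloaddition of a nitrone to an alkene. C2-C8 and O9-C3 are the two bonds that form, and they close a ring of five atoms: C2, N6, O9, C3 and C8.

What can be said of the climb before any calculation? From the structures one would expect the methoxy group to raise the filled orbital of the alkene. The forecaster reasoned that this orbital would interact mainly with the empty orbital of the nitrone. It judged that the nitrone was not strongly activated and that the tert-butyl group would hinder the forming C2-C8 bond. And what of the end of the path? The forecaster expected a clearly exothermic step with two pi bonds traded for two sigma bonds. It reasoned that the weak nitrogen-oxygen bond and the lost conjugation of the nitrone would limit the gain.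

A height needs a definition first: what kind of energy, and counted from where? Unless something else is named, an energy here is an electronic energy at ωB97M-V/def2-TZVP on geometries from B3LYP-D3(BJ)/def2-SVP in the gas phase and a barrier is counted from the separated molecules. The saddle point stands at a barrier of 19.1 kcal/mol above the separated molecules, in electronic energy at ωB97M-V/def2-TZVP//B3LYP-D3(BJ)/def2-SVP in the gas phase. The blind forecast of 14.0 kcal/mol for the barrier in electronic energy above the separated molecules at ωB97M-V/def2-TZVP//B3LYP-D3(BJ)/def2-SVP in the gas phase proved 5.1 kcal/mol too low.

Where else can the count start? The two partners form a complex at the reactant end of the path. That minimum puts the saddle point at a barrier of 21.7 kcal/mol above the complex of the two partners, in electronic energy at ωB97M-V/def2-TZVP//B3LYP-D3(BJ)/def2-SVP in the gas phase. How far apart do the two zeros lie? Counted from the complex of the two partners the barrier in electronic energy at B3LYP-D3(BJ)/def2-SVP in the gas phase is 5.1 kcal/mol higher than counted from the separated molecules. One caution: in a basis of this size each partner borrows the other's basis functions once the two are close, which lowers the complex and the transition state by a few kcal/mol against the separated molecules (basis-set superposition).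

What happens when the geometries stay and the level changes? With the saddle point and the minima on both sides kept as optimised at B3LYP-D3(BJ)/def2-SVP, the barrier in electronic energy above the separated molecules in the gas phase comes to 13.2 kcal/mol at B3LYP-D3(BJ)/def2-SVP, 20.3 kcal/mol at M06-2X/def2-TZVP, 15.5 kcal/mol at ωB97X-D/def2-SVP and 19.1 kcal/mol at ωB97M-V/def2-TZVP. From B3LYP-D3(BJ)/def2-SVP to M06-2X/def2-TZVP//B3LYP-D3(BJ)/def2-SVP the barrier, counted from the separated molecules, rises by 7.1 kcal/mol; both barriers are in electronic energy in the gas phase. From B3LYP-D3(BJ)/def2-SVP to ωB97X-D/def2-SVP//B3LYP-D3(BJ)/def2-SVP the barrier, counted from the separated molecules, rises by 2.3 kcal/mol; both barriers are in electronic energy in the gas phase.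

Where does the step lead? The path closes with a reaction energy of -23.9 kcal/mol between the minima at the two ends of the path, in electronic energy at ωB97M-V/def2-TZVP//B3LYP-D3(BJ)/def2-SVP in the gas phase. The geometry's own level gives a reaction energy of -18.4 kcal/mol between the minima at the two ends of the path, in electronic energy at B3LYP-D3(BJ)/def2-SVP in the gas phase. The separated molecules give a reaction energy of -26.5 kcal/mol between the separate, relaxed molecules of the two sides, in electronic energy at ωB97M-V/def2-TZVP//B3LYP-D3(BJ)/def2-SVP in the gas phase. The blind forecast of -24.0 kcal/mol for the reaction energy in electronic energy between the separate, relaxed molecules of the two sides at ωB97M-V/def2-TZVP//B3LYP-D3(BJ)/def2-SVP in the gas phase proved 2.5 kcal/mol too high.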